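`C[c:5]1[n:4][n:9][cH:1][n:2][n:3]1.C[CH:8]=[CH2:10]>>C[C@:5]12[N:4]=[N:9][C@H:1]([N:2]=[N:3]1)[CH2:10][C@@H:8]2C`

`C[c:5]1[n:4][n:9][cH:1][n:2][n:3]1.C[Se][CH:8]=[CH2:10]>>C[Se][C@H:8]1[C@@:5]2(C)[N:4]=[N:9][C@H:1]([N:2]=[N:3]2)[CH2:10]1`

The two reactions shown share their class: either one, taken from left to right as drawn, is a Diels-Alder reaction of an azine with an alkene or allene.

Both the methyl member and the methylseleno member start from the same partner on the left-hand side: a six-membered ring of four nitrogens, N2, N3, N4 and N9, and two carbons, C1 with its hydrogen and C5 with a methyl group. Beside it stands an alkene, its double bond between C8 and C10, with C10 as the methylene end. The right-hand side of each reaction is one molecule, a bicycle with C1 and C5 as bridgeheads, joined by three bridges of two atoms each: N4 and N9, N3 and N2, C8 and C10. Two bonds exist there that the left-hand side lacks, C5-C8 and C1-C10. No pair of bonded atoms comes apart. C8-C10 drops to a single bond, and so do C5-N3, C5-N4, N2-C1 and N9-C1, while N3-N2 and N4-N9 rise to double bonds. The changed group stands on C8: a methyl group in the methyl member, a methylseleno group, bound through selenium, in the methylseleno member. On both sides it sits directly on an atom whose bonds change, the alkene carbon on the left-hand side and, on the right-hand side, the ring carbon bonded to C5 and C10.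

One definition serves both members: right-hand side less left-hand side, taken between the separate, relaxed molecules of the two sides; structures are not part of the comparison: reactants and products are those optimised at B3LYP-D3(BJ)/def2-SVP for both levels; the reaction energies compared are electronic ones, for the gas phase; lower means further towards the negative; at 1.0 kcal/mol or less apart, two reaction energies are too close to call. The reaction energies at B3LYP/def2-SVP are -13.9 kcal/mol (the methyl member) and -11.5 kcal/mol (the methylseleno member): a difference of 2.4 kcal/mol, and the methyl member lies lower. At B3LYP-D3(BJ)/def2-SVP, -22.6 kcal/mol is computed as the reaction energy of the methyl member, -22.3 kcal/mol as that of the methylseleno member: a difference of 0.3 kcal/mol, too close to call. The difference, the methylseleno member's reaction energy less the methyl member's, is itself a reaction energy: that of a formal exchange, the methylseleno member's reaction run forwards and the methyl member's run backwards. The step from B3LYP/def2-SVP to B3LYP-D3(BJ)/def2-SVP changes the reaction energy of the methyl member by -8.7 kcal/mol and that of the methylseleno member by -10.8 kcal/mol; that takes the difference from +2.4 kcal/mol to +0.3 kcal/mol: a change of 2.1 kcal/mol. For 319 counted pairs from 277 reactions of the class, one reaction energy shifts by 10.3 kcal/mol and a pair's difference by 1.0 kcal/mol (median sizes); in eight pairs out of ten the difference changes by 2.0 kcal/mol at most; a lower member is named at B3LYP/def2-SVP in 261 pairs; at B3LYP-D3(BJ)/def2-SVP that member stays lower in 209, gives way in 1, and the call is too close in 51; this pair was itself counted for the class. In the case of one more pair from this class, take the difference at B3LYP-D3(BJ)/def2-SVP to be its value at B3LYP/def2-SVP: within 2.0 kcal/mol of that value eight times out of ten; of the 261 ranked pairs the ranking survives in 209; single reaction energies are shifted at least twice as much, 10.3 kcal/mol against 1.0 kcal/mol in the median; what is measured is the change of level, not the error of either level. Carried over unchanged, this pair's difference would be off by 2.1 kcal/mol, outside the 2.0 kcal/mol allowed; and a ranking is possible at B3LYP/def2-SVP (the methyl member lower) but not at B3LYP-D3(BJ)/def2-SVP.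

How often such an estimate holds was counted on some computed cases of the class; for further cases it may hold less often.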